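`[BH3-:5][NH3+:1].c1ccc([C:4](C2CC2)=[O:7])cc1`

Take the bonds H1-N1, B5-H5, H1-O7 and H5-C4, and find them in this drawing: `[BH3-:5][NH3+:1].c1ccc([C:4](C2CC2)=[O:7])cc1>>[BH2:5][NH2:1].c1ccc([C@@H:4](C2CC2)[OH:7])cc1`. The step drawn here, read from left to right, is a transfer of two hydrogens from an amine borane to a carbonyl group. What do you have on the left? One molecule is `[BH3-:5][NH3+:1]`, with B5 bonded to N1. B5 carries three hydrogens and a formal negative charge, and N1 carries three hydrogens and a formal positive charge. Which hydrogens take part? H5 sits on B5, and H1 sits on N1. The other molecule, `[O:7]=[C:4](c1ccccc1)C1CC1`, is a ketone: C4 is double-bonded to O7 and also carries a phenyl ring and a three-membered cyclopropyl ring. Where does each named hydrogen go? H5 leaves B5 and passes to C4: B5-H5 breaks and H5-C4 forms. H1 leaves N1 and passes to O7: H1-N1 breaks and H1-O7 forms. C4-O7 drops to a single bond. What stands on the right? You get the alcohol `[OH:7][C@@H:4](c1ccccc1)C1CC1`, where C4 is drawn as a stereocentre with one definite configuration, and `[BH2:5][NH2:1]`, drawn without formal charges, with two hydrogens on B5 and two on N1. The barriers told here are electronic energies, all at B3LYP-D3(BJ)/def2-SVP; a barrier is counted from the separated molecules; every structure stays as optimised in the gas phase; a solvent model changes the energy alone. For this step the calculation gives a barrier of 3.6 kcal/mol in the gas phase and of 13.4 kcal/mol in a conductor-like polarizable continuum model of acetonitrile; the shift with the change of medium is +9.8 kcal/mol. Taking the 62 counted steps of the class together, the shift of the barrier has +9.6 kcal/mol as its median and +8.3 kcal/mol to +10.7 kcal/mol as the span of eight in ten; this step belongs to those counted and lies within that span. If a further step of this class is in question, add 9.6 kcal/mol to the value in the gas phase, and the result estimates that step's barrier in the conductor-like model of acetonitrile; the margin that goes with the estimate is 1.3 kcal/mol (so far does the span reach from its median); that margin is on the change of medium alone. With this step's own numbers the rule reads 3.6 kcal/mol plus 9.6 kcal/mol, or 13.2 kcal/mol; the calculation in the conductor-like model of acetonitrile gives 13.4 kcal/mol, and that leaves 0.2 kcal/mol, inside the margin; without the 9.6 kcal/mol of the rule the gap is 9.8 kcal/mol.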